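`CCC(=O)[C:9](=[CH2:1])[CH2:8][N+:2](C)(C)[O-:3]>>CCC(=O)[C:9]([CH2:1][O:3][N:2](C)C)=[CH2:8]`

`CO[C:9](=[CH2:1])[CH2:8][N+:2](C)(C)[O-:3]>>CO[C:9]([CH2:1][O:3][N:2](C)C)=[CH2:8]`

The two reactions drawn here belong to one class: read from left to right, each is a [2,3]-Meisenheimer rearrangement of an allylic amine oxide.

The single change between the two structures is the group on C9: the propanoyl member carries a propanoyl group there, joined to C9 through its carbonyl carbon, and the methoxy member carries a methoxy group, joined to C9 through its oxygen. Each reactant is an allylic amine oxide. N2 bears two methyl groups and a formal positive charge, O3 is bonded to N2 and bears a formal negative charge, and the methylene C8 links N2 to C9, which is double-bonded to the terminal methylene C1. In both reactions C1-O3 forms and C8-N2 breaks. C1-C9 drops to a single bond, and C9-C8 rises to a double bond. The varied group sits on C9, the middle carbon of the three-carbon unit, directly bonded to C1 and C8, the two carbons where a bond forms and a bond breaks. C9 itself belongs to neither of those two bonds. Each product is a neutral hydroxylamine ether: O3 links C1 to N2, N2 keeps its two methyl groups, and C8 is now the terminal methylene.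

At 1.0 kcal/mol or less a gap counts as too close to call; for either member a barrier is the height above the reactant at its lowest located minimum; both kinds of energy rest on the geometries computed at B3LYP-D3(BJ)/def2-SVP, and the harmonic frequencies are computed there too; the numbers compared are barriers at B3LYP-D3(BJ)/def2-SVP in the gas phase; for the free energies every molecule counts as an ideal gas at 1 atm and 298.15 K.

In electronic energy one finds a barrier of 10.0 kcal/mol for the propanoyl member and of 15.0 kcal/mol for the methoxy member: the two lie 5.0 kcal/mol apart, and the propanoyl member has the lower barrier.

In free energy the calculation gives 9.6 kcal/mol for the propanoyl member and 13.4 kcal/mol for the methoxy member, a gap of 3.8 kcal/mol with the propanoyl member as the lower.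

The propanoyl member's barrier moves by -0.4 kcal/mol from electronic energy to free energy, the methoxy member's by -1.6 kcal/mol: the gap (the methoxy member's barrier less the propanoyl member's) goes from +5.0 kcal/mol to +3.8 kcal/mol and so moves by 1.2 kcal/mol.

Over 196 counted pairs, made of 103 reactions of this class, 1.2 kcal/mol is the median size of a barrier's move and 0.6 kcal/mol that of a gap's; eight of ten gaps move by 1.0 kcal/mol or less; the order that is called in electronic energy, in 110 pairs, stands in free energy in 94, is turned round in none and is too close to call in 16; the class's count takes in this pair too.

Should a further pair of this class come up, the gap in electronic energy stands for the gap in free energy, give or take 1.0 kcal/mol in eight cases of ten; a single barrier is another matter: its median move, 1.2 kcal/mol, is at least twice the gap's, 0.6 kcal/mol; these numbers are on the change of the kind of energy alone, not on how true the harmonic treatment is.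

The gap of this pair moves by 1.2 kcal/mol, which lies beyond the 1.0 kcal/mol that covers eight cases of ten; the order of the two holds, with the propanoyl member the lower in electronic energy as in free energy.

How often such an estimate holds was counted on some computed cases of the class; for further cases it may hold less often.

On the same geometries the more reliable ωB97M-V/def2-TZVP gives electronic barriers of 17.3 kcal/mol for the propanoyl member and 27.7 kcal/mol for the methoxy member.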